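`C[Si](C)(C)[C@H:7]([CH2:3][CH:1]=[CH2:9])[CH:5]=[CH2:4]`

The bonds that change lie among six carbon atoms, C7, C3, C1, C9, C4 and C5, which at the saddle point form a six-membered ring in a chair shape. In the reactant `C[Si](C)(C)[C@H:7]([CH2:3][CH:1]=[CH2:9])[CH:5]=[CH2:4]` the carbon C7 carries the trimethylsilyl group and two unsaturated arms: an allyl arm running through C3 and C1 to the terminal C9, and a vinyl arm made of C5 and the terminal C4. The product is `C[Si](C)(C)/[CH:7]=[CH:5]\[CH2:4][CH2:9][CH:1]=[CH2:3]`. Reading one structure against the other gives the whole step. C9-C4 forms between the two terminal carbons, and C3-C7 breaks at the silyl-bearing carbon. C1-C3 rises to a double bond, as does C7-C5. C9-C1 drops to a single bond, and so does C5-C4. The silyl group ends on a vinylic carbon, and both sides of the equation hold two carbon-carbon double bonds.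

The drawn structures leave the energies open. How high is the saddle point above the reactant, and what does the step release or cost? How does each answer move when the same geometries are evaluated with other functionals and another basis set?

A convention is needed to begin: unless something else is named, an energy here is an electronic energy at B3LYP-D3(BJ)/def2-SVP in the gas phase, and a barrier is counted from the reactant at its lowest located minimum. For the geometry's own level the calculation gives a barrier of 32.4 kcal/mol in electronic energy above the reactant at its lowest located minimum at B3LYP-D3(BJ)/def2-SVP in the gas phase. The balance between the two dienes comes out as a reaction energy of -1.1 kcal/mol in electronic energy between the separate, relaxed molecules of the two sides at B3LYP-D3(BJ)/def2-SVP in the gas phase.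

The other levels are single points on these optimised structures, taken here functional by functional. With the second dispersion-corrected hybrid the calculation gives a barrier of 34.5 kcal/mol in electronic energy above the reactant at its lowest located minimum at PBE0-D3(BJ)/def2-SVP//B3LYP-D3(BJ)/def2-SVP in the gas phase, so that going from B3LYP-D3(BJ)/def2-SVP to PBE0-D3(BJ)/def2-SVP//B3LYP-D3(BJ)/def2-SVP, in electronic energy in the gas phase, raises the barrier, counted from the reactant at its lowest located minimum, by 2.2 kcal/mol. Its counterpart for the two sides is a reaction energy of -0.8 kcal/mol in electronic energy between the separate, relaxed molecules of the two sides at PBE0-D3(BJ)/def2-SVP//B3LYP-D3(BJ)/def2-SVP in the gas phase.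

The next functional appears with two basis sets. In the basis set of the geometry the calculation yields a barrier of 37.0 kcal/mol in electronic energy above the reactant at its lowest located minimum at M06-2X/def2-SVP//B3LYP-D3(BJ)/def2-SVP in the gas phase, and going from B3LYP-D3(BJ)/def2-SVP to M06-2X/def2-SVP//B3LYP-D3(BJ)/def2-SVP, in electronic energy in the gas phase, raises the barrier, counted from the reactant at its lowest located minimum, by 4.6 kcal/mol. The accompanying value for the step as a whole is a reaction energy of -0.5 kcal/mol in electronic energy between the separate, relaxed molecules of the two sides at M06-2X/def2-SVP//B3LYP-D3(BJ)/def2-SVP in the gas phase. With the triple-zeta basis set the same functional gives a barrier of 36.8 kcal/mol in electronic energy above the reactant at its lowest located minimum at M06-2X/def2-TZVP//B3LYP-D3(BJ)/def2-SVP in the gas phase, beside a reaction energy of -0.4 kcal/mol in electronic energy between the separate, relaxed molecules of the two sides at M06-2X/def2-TZVP//B3LYP-D3(BJ)/def2-SVP in the gas phase.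

The remaining functional was applied in the triple-zeta basis set only, where the calculation gives a barrier of 38.9 kcal/mol in electronic energy above the reactant at its lowest located minimum at ωB97M-V/def2-TZVP//B3LYP-D3(BJ)/def2-SVP in the gas phase. Against the geometry's own level, going from B3LYP-D3(BJ)/def2-SVP to ωB97M-V/def2-TZVP//B3LYP-D3(BJ)/def2-SVP, in electronic energy in the gas phase, raises the barrier, counted from the reactant at its lowest located minimum, by 6.5 kcal/mol. For the two sides the calculation gives a reaction energy of -0.4 kcal/mol in electronic energy between the separate, relaxed molecules of the two sides at ωB97M-V/def2-TZVP//B3LYP-D3(BJ)/def2-SVP in the gas phase.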